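Notes to self on the methyl shift in `CC1=NOC(C)(C)N1`. What the forecaster could see: the two drawn structures, the list of bonds that change, the method and the medium. What it could not see: any length, any bond order, any energy from the calculation.

The structures first. The reactant is a five-membered ring holding one oxygen and two nitrogens. With labels the step is `C[C:5]1=[N:6][O:4][C:1](C)([CH3:9])[NH:8]1>>C[C:5]1([CH3:9])[N-:6][O:4][C:1](C)=[NH+:8]1`. C1 is the saturated ring carbon between O4 and N8, and it carries two methyl groups, one of them C9. C5 is the ring carbon on the other side of N8, drawn with a double bond to N6 and bearing one methyl group. In this step C1-C9 breaks and C9-C5 forms. The ring stays closed throughout. In the product `C[C:1]1=[NH+:8][C:5](C)([CH3:9])[N-:6][O:4]1` the double bond is drawn between C1 and N8, N8 carries a formal positive charge, N6 a formal negative one, and C5 now has two methyl groups.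

Now the forecast, in short. The forecaster reasoned that a product with separated formal charges and nothing around to stabilise them should lie high above the reactant. The forecaster pictured the migrating methyl carbon as partly bonded to both ring carbons at once. It reasoned that an alkyl group has no lone pair or pi electrons to help it across, and that the ring should keep the two ends apart. A very high barrier was therefore expected. Both partial bonds were expected to be long. The forecaster concluded that a high-energy product should push the transition state toward the product side, and that the forming bond should by then be the shorter of the two.

On to the calculation, geometry first. The optimised saddle point has a single imaginary frequency of 603i cm-1, and along the path the bonds change in one stage. For a reference point on the new bond, the optimised product has C9-C5 measuring 1.55 Å at the product end of the path. The saddle point itself shows C9-C5 measuring 2.24 Å at the transition state. For this contact, the forecast of 2.05 Å for C9-C5 is 0.19 Å shorter than the calculated value. The bond that is given up starts with C1-C9 measuring 1.53 Å at the reactant end of the path. On top of the path the calculation finds C1-C9 measuring 2.49 Å at the transition state. The forecast of 2.20 Å for C1-C9 is 0.29 Å shorter than the calculated value.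

Next question: how far along is the electronic change at that geometry? A convention to note for later: charges are IAO charges and bond orders are Wiberg bond orders in the IAO basis, at B3LYP-D3(BJ)/def2-SVP. The migrating carbon is tied to its two partners by a C9-C5 bond order of 0.39 at the transition state and a C1-C9 bond order of 0.28. Counted as progress, C9-C5 has covered 41% of the way to its product bond order, while C1-C9 has covered 71% of the way to its product bond order. Over both, on average the two forming and breaking bonds stand at 56% of their change in bond order. As to where the saddle point sits on the path, the blind forecast that the transition state would be late does not hold: the saddle point is central.

Charges on the methyl carbon, kept as a pair for my own reference: the path begins from C9 with a charge of -0.41 e at the reactant end of the path and reaches C9 with a charge of -0.62 e at the transition state.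

Energies come at the end. Convention again, to be read once: energies are given in electronic energy at ωB97M-V/def2-TZVP//B3LYP-D3(BJ)/def2-SVP in the gas phase, unless something else is named, and a barrier is counted from the minimum at the reactant end of the path. The two ends of the path are separated by a 41.6 kcal/mol reaction energy in electronic energy between the minima at the two ends of the path at ωB97M-V/def2-TZVP//B3LYP-D3(BJ)/def2-SVP in the gas phase. To see how the functional affects the climb, I noted a barrier in electronic energy above the minimum at the reactant end of the path at B3LYP-D3(BJ)/def2-SVP in the gas phase that comes to 83.6 kcal/mol. A second check is a barrier in electronic energy above the minimum at the reactant end of the path at M06-2X/def2-TZVP//B3LYP-D3(BJ)/def2-SVP in the gas phase that comes to 88.3 kcal/mol. The value I will quote for this step is a barrier in electronic energy above the minimum at the reactant end of the path at ωB97M-V/def2-TZVP//B3LYP-D3(BJ)/def2-SVP in the gas phase that comes to 87.2 kcal/mol. Set against that number, the blind forecast of 62.0 kcal/mol for the barrier in electronic energy above the minimum at the reactant end of the path at ωB97M-V/def2-TZVP//B3LYP-D3(BJ)/def2-SVP in the gas phase lies 25.2 kcal/mol under the calculated value.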